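Start at the reactant end of the path and read the drawing with me: `C/[N+:1]([CH2-:8])=[CH:2]\[C:7](C)=O.C[C:5]#[C:4]CC#N>>C[N:1]1[CH2:8][C:4](CC#N)=[C:5](C)[C@@H:2]1[C:7](C)=O`. As drawn, from left to right, this step is a 1,3-dipolar cycloaddition of an azomethine ylide to an alkyne.

On the left you have two partners. In one of them, N1 carries a formal plus charge and a methyl group, and it is double-bonded to C2. Its other neighbour is C8, a methylene end with a formal minus charge. C2 holds one hydrogen and the acetyl group, whose carbonyl carbon is C7. In the other partner, C4 and C5 are joined by a triple bond. C5 bears a methyl group, and C4 bears a methylene group that leads on to the cyano group.

Now turn to the right side. The product holds a five-membered ring. Walk round it and you pass N1, C8, C4, C5 and C2, and then you are back at N1. Two bonds form: C2-C5 and C8-C4. So C8, the methylene end, is joined to C4, the carbon with the side chain that holds the cyano group, and C2 is joined to C5, the carbon with the methyl group. On the right, C5 is bonded to C4, C2 and its methyl group, and C4 is bonded to C5, C8 and the methylene group of the side chain. You will see C4-C5 as a triple bond on the left and as a double bond on the right, and N1-C2 as a double bond on the left and as a single bond on the right. The methyl group on N1, the acetyl group on C2 and the cyano group all come through as drawn.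

You need two conventions for what comes next. The level is B3LYP-D3(BJ)/def2-SVP in the gas phase, the energies are given in electronic energy and a barrier is counted from the complex of the two partners, unless something else is named. The bond orders are of Wiberg's kind, in the IAO basis.

Take the atoms of the two new bonds, C2 with C5 and C8 with C4. 25% of the way along the stretch of the path in which the bonds change, the electronic energy at B3LYP-D3(BJ)/def2-SVP in the gas phase lies 11.8 kcal/mol above the complex of the two partners; C2-C5 measures 2.61 Å (bond order 0.15), C8-C4 measures 2.38 Å (0.20).

Where does the transition state lie? The transition state is reached at 33% of the stretch of the path in which the bonds change.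

How high does the path climb? The calculation gives a barrier of 12.3 kcal/mol in electronic energy above the complex of the two partners at B3LYP-D3(BJ)/def2-SVP in the gas phase. Beside it stands a barrier of 13.2 kcal/mol in electronic energy above the complex of the two partners at ωB97M-V/def2-TZVP//B3LYP-D3(BJ)/def2-SVP in the gas phase.

And how far have the two forming bonds come at that point? At the transition state the two forming bonds stand, on average, at 25% of their change in bond order; under 40% counts as early and over 60% as late, so it is early; the per cent of the stretch measures something else, the place on the way. The path has a single stage.

Keep your eye on C2-C5 and C8-C4. 74% of the way along the stretch of the path in which the bonds change, the electronic energy at B3LYP-D3(BJ)/def2-SVP in the gas phase lies 14.8 kcal/mol below the complex of the two partners; C2-C5 measures 2.07 Å (bond order 0.66), C8-C4 measures 1.65 Å (0.89). The point at 74% of that stretch is not the path's end: its energy stands 39.0 kcal/mol above the minimum at the product end of the path. The step has a reaction energy of -53.8 kcal/mol in electronic energy between the minima at the two ends of the path at B3LYP-D3(BJ)/def2-SVP in the gas phase.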